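`C[C:2]#[N+:5][C-:4](c1ccc(Br)cc1)[CH:10]=[C:3](C)[CH3:6]>>C/[CH:2]=[N:5]/[C:4](c1ccc(Br)cc1)=[CH:10]\[C:3](C)=[CH2:6]`

`C[C:2]#[N+:5][C-:4](c1c(F)c(F)c(F)c(F)c1F)[CH:10]=[C:3](C)[CH3:6]>>C/[CH:2]=[N:5]/[C:4](c1c(F)c(F)c(F)c(F)c1F)=[CH:10]\[C:3](C)=[CH2:6]`

As drawn, from left to right, either reaction is a [1,6] shift of hydrogen from a methyl group, cis to the dipole on the far carbon of the vinyl group, to the nitrile carbon of a C-vinyl nitrile ylide, giving a 2-azatriene.

Both reactions share one skeleton, and every atom that reacts belongs to it. In the 4-bromophenyl member and in the pentafluorophenyl member alike, the starting molecule is a nitrile ylide. C2 carries a methyl group and is drawn with a triple bond to the positive N5, and N5 is bonded to the negative C4. C4 also carries a vinyl arm that runs through C10 to C3, and C3 holds two methyl groups. One of these methyl carbons is C6, which bears the hydrogen H6 that changes places.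

One bond to hydrogen forms and one breaks: H6-C2 forms and H6-C6 breaks. Along the chain, C6-C3 rises to a double bond, C10-C4 rises to a double bond, and C3-C10 drops to a single bond. The triple bond at C2 becomes a double bond to nitrogen, and the formal charges are gone.

The one group that differs is the aryl ring on C4. The 4-bromophenyl member has a bromine on the ring carbon opposite the point of attachment, and the pentafluorophenyl member has fluorine on all five free ring carbons. C4 makes and breaks no bond to hydrogen. It stands two bonds from C2 and three bonds from C6, and it is one end of C10-C4.

Each product is neutral: an imine at C2, joined through N5 to C4 and on through C10 and C3 to a methylene end at C6. The aryl ring stays on C4, and the second methyl group stays on C3.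

The numbers compared are barriers at B3LYP-D3(BJ)/def2-SVP in the gas phase; both kinds of energy rest on the geometries computed at B3LYP-D3(BJ)/def2-SVP, and the harmonic frequencies are computed there too; which barrier is the lower is said only for gaps over 1.0 kcal/mol; for either member a barrier is the height above the reactant at its lowest located minimum; for the free energies every molecule counts as an ideal gas at 1 atm and 298.15 K. In electronic energy, the 4-bromophenyl member has a barrier of 10.7 kcal/mol and the pentafluorophenyl member one of 12.2 kcal/mol: the 4-bromophenyl member has the lower barrier, by 1.5 kcal/mol. The barriers in free energy are 9.7 kcal/mol for the 4-bromophenyl member and 11.0 kcal/mol for the pentafluorophenyl member: the 4-bromophenyl member has the lower barrier, by 1.3 kcal/mol. With the change of the kind of energy the 4-bromophenyl member's barrier moves by -1.0 kcal/mol and the pentafluorophenyl member's by -1.2 kcal/mol: the gap (the pentafluorophenyl member's barrier less the 4-bromophenyl member's) goes from +1.5 kcal/mol to +1.3 kcal/mol and so moves by 0.2 kcal/mol. For the 123 pairs counted in this class, which 113 reactions make up, the sizes of the moves have these medians: 0.7 kcal/mol for a barrier, 0.3 kcal/mol for a gap; for eight of ten gaps the move is 0.8 kcal/mol or less; taken over the 40 pairs whose gap is called in electronic energy: the same order in free energy in 30, the other order in none, too close to call in 10; the class's count takes in this pair too. As for a further pair of this class, carry the gap over from electronic energy to free energy unchanged and allow 0.8 kcal/mol, which covers eight cases of ten; a single barrier is another matter: its median move, 0.7 kcal/mol, is at least twice the gap's, 0.3 kcal/mol; what is counted is what the change of the kind of energy does to a pair's gap, not the error of the harmonic treatment. The gap of this pair moves by 0.2 kcal/mol, which lies within the 0.8 kcal/mol that covers eight cases of ten; the order of the two holds, with the 4-bromophenyl member the lower in electronic energy as in free energy.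

How often such an estimate holds was counted on some computed cases of the class; for further cases it may hold less often.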